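Notes to self, starting at the reactant end of the path, where the drawn bonds of both partners all still stand. On one side the six-membered ring `Cc1nccnn1`, on the other the alkyne `C#CC(C)(C)C`. With labels, the step as drawn is `C[c:3]1nc[cH:9][n:4][n:8]1.CC(C)(C)[C:2]#[CH:7]>>CC(C)(C)[c:2]1[c:3](C)nc[cH:9][cH:7]1.[N:4]#[N:8]`. As drawn, from left to right, this step is a Diels-Alder reaction of a triazine or pyridazine with an alkyne in which dinitrogen leaves in the same kinetic step. From the saddle point the path followed at this level leads down to the aromatic ring and dinitrogen and passes the bicyclic adduct's geometry without stopping at a minimum.

Reading the ring: it holds three nitrogen atoms and three carbon atoms. C3 carries the methyl group. From C3 one way round the ring runs an unlabelled nitrogen, an unlabelled carbon, then C9; the other way round it runs N8, N4, then C9. So C3 and C9 stand opposite each other in the ring. In the alkyne, C2 carries the tert-butyl group and C7 carries a hydrogen, with a triple bond between them. The labels pair C3 with C2 and C9 with C7: two bonds form, C3-C2 and C9-C7. Two break, C3-N8 and N4-C9. Each of C3 and C9 has one bond to a ring nitrogen to break and one bond to an alkyne carbon to make. N4 and N8 leave as dinitrogen, `N#N`. What stays is `C[c:3]1nc[cH:9][cH:7][c:2]1C(C)(C)C`, a six-membered ring again, with one nitrogen left in it, C2 bonded to C3, and C7 bonded to C9. C2-C7 is drawn triple in the alkyne and as a ring bond in the product.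

What follows is electronic energy at B3LYP-D3(BJ)/def2-SVP in the gas phase, with each barrier counted from the complex of the two partners, wherever nothing else is named. Bond orders are Wiberg bond orders in the IAO basis. The atoms to watch are C3, C9, C2 and C7. 1% of the way along the stretch of the path in which the bonds change, the electronic energy at B3LYP-D3(BJ)/def2-SVP in the gas phase lies 25.0 kcal/mol above the complex of the two partners; C3-C2 measures 2.74 Å (bond order 0.07), C9-C7 measures 2.35 Å (0.11), C3-N8 measures 1.35 Å (1.38), N4-C9 measures 1.34 Å (1.42).

Where does the transition state lie? 16% of the stretch of the path in which the bonds change lies before the transition state. How far have the four bonds come there? At the transition state the four forming and breaking bonds stand, on average, at 20% of their change in bond order; under 40% counts as early and over 60% as late, so it is early; the per cent of the stretch measures something else, the place on the way. The climb to the saddle point comes out as a barrier that comes to 33.5 kcal/mol above the complex of the two partners, in electronic energy at B3LYP-D3(BJ)/def2-SVP in the gas phase. Right beside it stands a barrier that comes to 35.7 kcal/mol above the complex of the two partners, in electronic energy at ωB97M-V/def2-TZVP//B3LYP-D3(BJ)/def2-SVP in the gas phase. The path runs in two stages through a single transition state, with no minimum between them.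

Do the bonds change together or one after the other? Along the path C3-C2 changes before C3-N8, and along the path N4-C9 lags behind C9-C7. Along the path N4-C9 and C3-N8 change together. Bond by bond, C9-C7 is half changed at 24% of the stretch of the path in which the bonds change, C3-C2 is half changed at 36% of that stretch, and C3-N8 is half changed at 69% of that stretch.

Now C3 and C9 again: C3 carries C3-C2 and C3-N8, C9 carries C9-C7 and N4-C9. 50% of the way along the stretch of the path in which the bonds change, the electronic energy at B3LYP-D3(BJ)/def2-SVP in the gas phase lies 5.8 kcal/mol below the complex of the two partners; C3-C2 measures 1.72 Å (bond order 0.90), C9-C7 measures 1.52 Å (0.99), C3-N8 measures 1.53 Å (0.90), N4-C9 measures 1.54 Å (0.89). From the point at 50% of that stretch the energy has 79.6 kcal/mol yet to fall to the minimum at the product end of the path. The step as a whole has a reaction energy of -85.4 kcal/mol between the minima at the two ends of the path, in electronic energy at B3LYP-D3(BJ)/def2-SVP in the gas phase.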